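Right, eyes on the structures, and take the step as drawn: `Fc1cccc([CH2:9][OH:8])c1.COC[C:4](C)=[O:3]>>Fc1cccc([CH:9]=[O:8])c1.COC[C@H:4](C)[OH:3]`. Four bonds are at stake here: H9-C4 and H8-O3 form, while H9-C9 and O8-H8 break. So H9 goes from C9 to C4, and H8 goes from O8 to O3. What happens to the two heavy atoms left behind? On the one side C9-O8 rises to a double bond, and on the other C4-O3 drops to a single bond. As drawn, from left to right, this step is an uncatalysed transfer of two hydrogens from an alcohol to a carbonyl group.

Now, what is open for you here? How high is the barrier of this step, and how far does that number differ from one level to another? The saddle point and the minima on both sides were optimised at B3LYP-D3(BJ)/def2-SVP, and every other level you will meet today is a single point on those same geometries.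

The level is B3LYP-D3(BJ)/def2-SVP in the gas phase, the energies are given in electronic energy and a barrier is counted from the separated molecules, unless something else is named. So what does the geometry's own level say? The calculation gives a 15.1 kcal/mol barrier at B3LYP-D3(BJ)/def2-SVP in the gas phase, in electronic energy, above the separated molecules. For the two sides of the step, you get a -3.3 kcal/mol reaction energy at B3LYP-D3(BJ)/def2-SVP in the gas phase, in electronic energy, between the separate, relaxed molecules of the two sides.

Three of the other levels share a functional and differ in basis set, so take them one basis set after another. The first of them brings a 22.1 kcal/mol barrier at M06-2X/6-31G(d)//B3LYP-D3(BJ)/def2-SVP in the gas phase, in electronic energy, above the separated molecules, and for the two sides it has a -3.0 kcal/mol reaction energy at M06-2X/6-31G(d)//B3LYP-D3(BJ)/def2-SVP in the gas phase, in electronic energy, between the separate, relaxed molecules of the two sides. What is the shift? In electronic energy in the gas phase, the change from B3LYP-D3(BJ)/def2-SVP to M06-2X/6-31G(d)//B3LYP-D3(BJ)/def2-SVP raises the barrier, counted from the separated molecules, by 7.0 kcal/mol.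

On to the next basis set. Here you read a 23.7 kcal/mol barrier at M06-2X/6-311+G(d,p)//B3LYP-D3(BJ)/def2-SVP in the gas phase, in electronic energy, above the separated molecules. The two sides stand at a -2.1 kcal/mol reaction energy at M06-2X/6-311+G(d,p)//B3LYP-D3(BJ)/def2-SVP in the gas phase, in electronic energy, between the separate, relaxed molecules of the two sides. And the shift this time? In electronic energy in the gas phase, the change from B3LYP-D3(BJ)/def2-SVP to M06-2X/6-311+G(d,p)//B3LYP-D3(BJ)/def2-SVP raises the barrier, counted from the separated molecules, by 8.6 kcal/mol.

The third basis set of the series comes with a 24.1 kcal/mol barrier at M06-2X/def2-TZVP//B3LYP-D3(BJ)/def2-SVP in the gas phase, in electronic energy, above the separated molecules. Its counterpart for the two sides is a -2.0 kcal/mol reaction energy at M06-2X/def2-TZVP//B3LYP-D3(BJ)/def2-SVP in the gas phase, in electronic energy, between the separate, relaxed molecules of the two sides. Once again, what is the shift? In electronic energy in the gas phase, the change from B3LYP-D3(BJ)/def2-SVP to M06-2X/def2-TZVP//B3LYP-D3(BJ)/def2-SVP raises the barrier, counted from the separated molecules, by 9.0 kcal/mol.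

Two levels remain, each with a functional of its own and the basis set you just saw. Take the first of the pair: the calculation arrives at a 24.2 kcal/mol barrier at ωB97X-D/def2-TZVP//B3LYP-D3(BJ)/def2-SVP in the gas phase, in electronic energy, above the separated molecules. Beside it stands a -1.8 kcal/mol reaction energy at ωB97X-D/def2-TZVP//B3LYP-D3(BJ)/def2-SVP in the gas phase, in electronic energy, between the separate, relaxed molecules of the two sides. How large is the shift? In electronic energy in the gas phase, the change from B3LYP-D3(BJ)/def2-SVP to ωB97X-D/def2-TZVP//B3LYP-D3(BJ)/def2-SVP raises the barrier, counted from the separated molecules, by 9.1 kcal/mol.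

Now the final level. For this saddle point you find a 25.1 kcal/mol barrier at ωB97M-V/def2-TZVP//B3LYP-D3(BJ)/def2-SVP in the gas phase, in electronic energy, above the separated molecules. The two sides come to a -2.0 kcal/mol reaction energy at ωB97M-V/def2-TZVP//B3LYP-D3(BJ)/def2-SVP in the gas phase, in electronic energy, between the separate, relaxed molecules of the two sides. And the shift, one last time? In electronic energy in the gas phase, the change from B3LYP-D3(BJ)/def2-SVP to ωB97M-V/def2-TZVP//B3LYP-D3(BJ)/def2-SVP raises the barrier, counted from the separated molecules, by 10.0 kcal/mol.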